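In `CS(=O)(=O)[N:8]=[N+:2]=[N-:6].CC/[CH:5]=[CH:7]/[N+](=O)[O-]>>CC[C@H:5]1[N:8](S(C)(=O)=O)[N:2]=[N:6][C@@H:7]1[N+](=O)[O-]`, two bonds form, N8-C5 and N6-C7. As drawn, N8-N2 drops to a single bond, and C5-C7 drops to a single bond. The atoms N8, N2, N6, C7 and C5 then make up a ring of five atoms, with the sulfonyl group on N8, the ethyl group on C5 and the nitro group on C7. The step drawn here, read from left to right, is a 1,3-dipolar cycloaddition of an azide to an alkene. How high does the transition state of this step stand? Which kind of energy does that height refer to, and from which starting point is it counted?

What follows is electronic energy at ωB97M-V/def2-TZVP on geometries from B3LYP-D3(BJ)/def2-SVP in the gas phase, with each barrier counted from the separated molecules, wherever nothing else is named. On that footing the transition state carries a 17.1 kcal/mol barrier in electronic energy above the separated molecules at ωB97M-V/def2-TZVP//B3LYP-D3(BJ)/def2-SVP in the gas phase. The bare electronic energy is the first of several kinds. Next comes an 18.1 kcal/mol barrier in electronic energy with zero-point energy above the separated molecules at ωB97M-V/def2-TZVP//B3LYP-D3(BJ)/def2-SVP in the gas phase. Enthalpy brings a 17.6 kcal/mol barrier in enthalpy above the separated molecules at ωB97M-V/def2-TZVP//B3LYP-D3(BJ)/def2-SVP in the gas phase. The free energy of the same transition state comes out as a 32.0 kcal/mol barrier in free energy (harmonic, 1 atm) above the separated molecules at ωB97M-V/def2-TZVP//B3LYP-D3(BJ)/def2-SVP in the gas phase. In the treatment of low modes after Grimme, each vibration's entropy lies between that of a harmonic oscillator and that of a free rotor, the softer the vibration the closer to the rotor, while zero-point energy and enthalpy stay harmonic. Treated in that way, the vibrations lead to a 32.4 kcal/mol barrier in free energy (low modes after Grimme, 1 atm) above the separated molecules at ωB97M-V/def2-TZVP//B3LYP-D3(BJ)/def2-SVP in the gas phase. The standard state is the last choice on this line. With the molar standard state, the harmonic treatment arrives at a 30.1 kcal/mol barrier in free energy (harmonic, 1 M) above the separated molecules at ωB97M-V/def2-TZVP//B3LYP-D3(BJ)/def2-SVP in the gas phase, and the treatment after Grimme at a 30.5 kcal/mol barrier in free energy (low modes after Grimme, 1 M) above the separated molecules at ωB97M-V/def2-TZVP//B3LYP-D3(BJ)/def2-SVP in the gas phase.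

Each barrier so far starts from the separated molecules. The count can also start from the complex that the two partners form. What does that zero do to the barrier? Measured from the complex, the transition state carries a 24.4 kcal/mol barrier in electronic energy above the complex of the two partners at ωB97M-V/def2-TZVP//B3LYP-D3(BJ)/def2-SVP in the gas phase. With the same zero, zero-point energy brings a 24.5 kcal/mol barrier in electronic energy with zero-point energy above the complex of the two partners at ωB97M-V/def2-TZVP//B3LYP-D3(BJ)/def2-SVP in the gas phase and enthalpy a 23.4 kcal/mol barrier in enthalpy above the complex of the two partners at ωB97M-V/def2-TZVP//B3LYP-D3(BJ)/def2-SVP in the gas phase. For the molar standard state, the harmonic free energy comes to a 27.1 kcal/mol barrier in free energy (harmonic, 1 M) above the complex of the two partners at ωB97M-V/def2-TZVP//B3LYP-D3(BJ)/def2-SVP in the gas phase, and the treatment after Grimme to a 25.9 kcal/mol barrier in free energy (low modes after Grimme, 1 M) above the complex of the two partners at ωB97M-V/def2-TZVP//B3LYP-D3(BJ)/def2-SVP in the gas phase. How far apart do the two zeros lie? Counted from the complex of the two partners the barrier in electronic energy at B3LYP-D3(BJ)/def2-SVP in the gas phase is 12.4 kcal/mol higher than counted from the separated molecules. The depth of the complex is no sharp number here: in a double-zeta basis close partners borrow each other's basis functions, and that lowers both the complex and the transition state by a few kcal/mol against the separated molecules.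

Where does the step lead? The path ends at the ring `CC[C@@H]1[C@@H]([N+](=O)[O-])N=NN1S(C)(=O)=O`. The calculation gives a reaction energy that comes to -13.3 kcal/mol in electronic energy between the minima at the two ends of the path at B3LYP-D3(BJ)/def2-SVP in the gas phase. The step shows a reaction energy that comes to -19.2 kcal/mol in electronic energy between the minima at the two ends of the path at ωB97M-V/def2-TZVP//B3LYP-D3(BJ)/def2-SVP in the gas phase.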